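`C#[C:3][N+:5]([O-:6])=[C:8](C)C`

Three groups sit on N5 in the step drawn as `C#[C:3][N+:5]([O-:6])=[C:8](C)C>>C#[C:3][O:6][N:5]=[C:8](C)C`: an ethynyl group attached through C3, the oxygen O6, and the carbon C8, reached by a double bond. What changes in this step is this: a carbon-oxygen bond forms and a carbon-nitrogen bond breaks; the class of this step holds steps that start from one molecule, taken from a public data set and computed anew, that share one pattern of such changes with it. For the class it counts which bonds change and which of them share an atom, nothing else in the molecule; no member has more than 10 non-hydrogen atoms. The reactant is a nitrone of acetone with an ethynyl group on its nitrogen. N5 carries a formal positive charge. O6 carries a formal negative charge and is joined by a single bond to N5, its one neighbour. C3 is the inner carbon of the carbon-carbon triple bond, the outer carbon of which bears a hydrogen, and N5 is the one other neighbour of C3. C8 bears two methyl groups and has no hydrogen of its own. The atoms C3, N5 and O6 make up a chain with N5 at its centre, and the two ends of this chain are the atoms that become bonded: O6-C3 forms, and N5-C3 breaks in the same step. The product, `C#[C:3][O:6][N:5]=[C:8](C)C`, is an oxime ether of acetone in which the formal charges are gone. What is new in it is the oxygen link: O6 bears C3 and N5, C3 bears O6 in place of N5, and N5 bears O6 and the double bond to C8.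

B3LYP-D3(BJ)/def2-SVP for energies, geometries and harmonic frequencies alike, an ideal gas at 298.15 K and 1 atm; in this class one molecule passes through the saddle point, and barriers count from the minimum at the reactant end of the path. To the electronic barrier are added the changes in zero-point energy and thermal enthalpy and the entropy term, which is minus the temperature times the change in entropy. This step's barrier: 49.4 kcal/mol in electronic energy, 46.7 kcal/mol in free energy; the correction is -2.7 kcal/mol. By itself the entropy term is -0.6 kcal/mol: on one molecule's way to the saddle point, translation and nearly all rotation stay as they were. 137 steps counted for the class: a median correction of -2.3 kcal/mol, four in five between -3.4 kcal/mol and -0.6 kcal/mol; this step's correction lies inside that range. With only the electronic barrier of a further step in hand: take off 2.3 kcal/mol, keep 1.7 kcal/mol as margin; at least four of five counted steps lay inside. For this step the median correction gives 47.1 kcal/mol, the computed barrier 46.7 kcal/mol: a gap of 0.4 kcal/mol, inside the margin.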